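Reactant first, `COC(=O)[C@:3]12[C@@H](C)[C@H](C)[C@H:6]([CH:4]=[CH:2]1)[O:1][C:9]2=O`: C3 carries the ester group and is bonded to the lactone carbonyl carbon C9, while C6 carries the lactone oxygen O1. C2 and C4 are the two alkene carbons between them, and each of C3 and C6 also has a methyl-bearing ring carbon as neighbour. The six-membered carbocycle is spanned by a bridge of two atoms, an oxygen and a carbonyl carbon. The whole step as drawn: `COC(=O)[C@:3]12[C@@H](C)[C@H](C)[C@H:6]([CH:4]=[CH:2]1)[O:1][C:9]2=O>>COC(=O)[C:3]1=[CH:2][CH:4]=[CH:6][C@@H](C)[C@@H]1C.O=[C:9]=[O:1]`. The step drawn here, read from left to right, is a retro-Diels-Alder loss of carbon dioxide from the bicyclic adduct of a 2-pyrone and an alkene.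

Reading the two sides against each other, C3-C9 and C6-O1 break. C3-C2 and C4-C6 rise to double bonds, C2-C4 drops to a single bond, and O1-C9 rises to a double bond in the departing carbon dioxide.

What should the energies look like? The forecaster reasoned that the step would trade two sigma bonds and a lactone carbonyl for two diene pi bonds and carbon dioxide. It expected a moderately downhill reaction in electronic energy. The forecaster reasoned that conjugation of the ester carbonyl with the developing pi system would lower the barrier. It judged that the barrier should sit a little under what such extrusions need.

Barrier first. Barriers are counted from the reactant at its lowest located minimum; unless something else is named they are given in electronic energy, in the gas phase, at ωB97M-V/def2-TZVP//B3LYP-D3(BJ)/def2-SVP. The saddle point here is the one with the ester carbonyl s-trans to the developing C3-C2 double bond. The calculation gives a 35.8 kcal/mol barrier in electronic energy above the reactant at its lowest located minimum at ωB97M-V/def2-TZVP//B3LYP-D3(BJ)/def2-SVP in the gas phase. The blind forecast of 29.0 kcal/mol for the barrier in electronic energy above the reactant at its lowest located minimum at ωB97M-V/def2-TZVP//B3LYP-D3(BJ)/def2-SVP in the gas phase was 6.8 kcal/mol too low.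

That is the bare electronic number, so next I walk through the other kinds of energy. First stop is a 33.4 kcal/mol barrier in electronic energy with zero-point energy above the reactant at its lowest located minimum at ωB97M-V/def2-TZVP//B3LYP-D3(BJ)/def2-SVP in the gas phase. Enthalpy comes in as a 33.8 kcal/mol barrier in enthalpy above the reactant at its lowest located minimum at ωB97M-V/def2-TZVP//B3LYP-D3(BJ)/def2-SVP in the gas phase. Free energy brings a 33.1 kcal/mol barrier in free energy (harmonic, 1 atm) above the reactant at its lowest located minimum at ωB97M-V/def2-TZVP//B3LYP-D3(BJ)/def2-SVP in the gas phase. Switching the low-mode treatment gives a 33.1 kcal/mol barrier in free energy (low modes after Grimme, 1 atm) above the reactant at its lowest located minimum at ωB97M-V/def2-TZVP//B3LYP-D3(BJ)/def2-SVP in the gas phase. The standard state of a free energy for a dissolved species fixes its concentration, at unit molarity, where the other convention fixes a pressure. On that scale come a 33.1 kcal/mol barrier in free energy (harmonic, 1 M) above the reactant at its lowest located minimum at ωB97M-V/def2-TZVP//B3LYP-D3(BJ)/def2-SVP in the gas phase and a 33.1 kcal/mol barrier in free energy (low modes after Grimme, 1 M) above the reactant at its lowest located minimum at ωB97M-V/def2-TZVP//B3LYP-D3(BJ)/def2-SVP in the gas phase.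

Now hold the geometries and swap the method. On the geometries optimised at B3LYP-D3(BJ)/def2-SVP, the saddle point's and those of the minima on both sides, the barrier in electronic energy above the reactant at its lowest located minimum in the gas phase comes to 28.9 kcal/mol at B3LYP-D3(BJ)/def2-SVP, 34.1 kcal/mol at PBE0-D3(BJ)/def2-SVP, 32.7 kcal/mol at PBE0-D3(BJ)/def2-TZVP, 34.2 kcal/mol at ωB97X-D/def2-TZVP and 35.8 kcal/mol at ωB97M-V/def2-TZVP. Taking the geometry's own level as reference, going from B3LYP-D3(BJ)/def2-SVP to PBE0-D3(BJ)/def2-SVP//B3LYP-D3(BJ)/def2-SVP, in electronic energy in the gas phase, raises the barrier, counted from the reactant at its lowest located minimum, by 5.2 kcal/mol. Next, going from B3LYP-D3(BJ)/def2-SVP to PBE0-D3(BJ)/def2-TZVP//B3LYP-D3(BJ)/def2-SVP, in electronic energy in the gas phase, raises the barrier, counted from the reactant at its lowest located minimum, by 3.8 kcal/mol. Then going from B3LYP-D3(BJ)/def2-SVP to ωB97X-D/def2-TZVP//B3LYP-D3(BJ)/def2-SVP, in electronic energy in the gas phase, raises the barrier, counted from the reactant at its lowest located minimum, by 5.3 kcal/mol.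

Now where the step leads. The step closes with a reaction energy in electronic energy between the minima at the two ends of the path at ωB97M-V/def2-TZVP//B3LYP-D3(BJ)/def2-SVP in the gas phase that comes to -8.1 kcal/mol. The step also carries a reaction energy in electronic energy between the minima at the two ends of the path at B3LYP-D3(BJ)/def2-SVP in the gas phase that comes to -12.5 kcal/mol. Last comes a reaction energy in electronic energy between the separate, relaxed molecules of the two sides at ωB97M-V/def2-TZVP//B3LYP-D3(BJ)/def2-SVP in the gas phase that comes to -7.7 kcal/mol. The blind forecast of -12.0 kcal/mol for the reaction energy in electronic energy between the separate, relaxed molecules of the two sides at ωB97M-V/def2-TZVP//B3LYP-D3(BJ)/def2-SVP in the gas phase was 4.3 kcal/mol too low.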